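In `N=[C:6]=[N:2][C:5](=O)[NH2:7]>>[H]/N=[C:6](\[N:2]=[C:5]=O)[NH2:7]`, the bond to be made is N7-C6 and the bond to be broken is C5-N7. The class of this step gathers steps that start from one molecule, drawn from a public data set and recomputed alike, in each of which, as here, a carbon-nitrogen bond forms, a carbon-nitrogen bond breaks, a carbon-nitrogen single bond becomes a double bond and a carbon-nitrogen double bond becomes a single bond. Of a structure only the changing bonds, and which of them have an atom in common, decide on membership; 10 non-hydrogen atoms is the largest member's size. The reactant is an open chain of six non-hydrogen atoms. Its carbodiimide unit runs from a terminal nitrogen carrying one hydrogen through C6 to N2, with a double bond on each side of C6. N2 carries no hydrogen and links this unit by a single bond to C5, the carbon of a carbamoyl group, where a doubly bonded oxygen and the amino nitrogen N7 with its two hydrogens complete the substitution. C6 starts with two neighbours, both nitrogens, and C5 with three. N2-C6 drops to a single bond and C5-N2 rises to a double bond. At the saddle point the reacting atoms C5, N2, C6 and N7 form a ring of four atoms. What is new in the product is an isocyanate group, with N2, C5 and the oxygen in a row, and a C6 bearing three nitrogens: N7 as an amino group, the imino nitrogen and N2. Both barriers are electronic energies in the gas phase, counted from the minimum at the reactant end of the path, on geometries from B3LYP-D3(BJ)/def2-SVP. The barrier of this step: 37.6 kcal/mol at M06-2X/def2-TZVP; 35.9 kcal/mol at ωB97M-V/def2-TZVP; the move, -1.7 kcal/mol. The class's own record, 116 steps computed alike: a median move of -1.6 kcal/mol, eight of ten from -2.4 kcal/mol to -0.6 kcal/mol: this step lies inside that span. In eight of ten or more of these steps the class's median, added to the barrier at M06-2X/def2-TZVP, gave the barrier at ωB97M-V/def2-TZVP to within 1.0 kcal/mol: on a next step of the class computed alike allow for that much. If nothing is added, this step's barrier at M06-2X/def2-TZVP is 1.7 kcal/mol off the one at ωB97M-V/def2-TZVP; adding the median gives 36.0 kcal/mol and leaves 0.1 kcal/mol: within the allowance. This step belongs to the 116 steps counted.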